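In `[N-:4]=[N+:8]=[O:6].C1CC1[CH:2]=[CH2:1]>>C1CC1[C@@H:2]1[O:6][N:8]=[N:4][CH2:1]1`, two bonds have to be made, O6-C2 and N4-C1. As drawn, from left to right, this step is a 1,3-dipolar cycloaddition of nitrous oxide to an alkene. Nitrous oxide, `[N-:4]=[N+:8]=[O:6]`, is an open chain of three atoms: N4 at one end carries the formal negative charge, N8 in the centre carries the formal positive charge, and O6 at the other end is neutral. The alkene, `[CH2:1]=[CH:2]C1CC1`, has its double bond between the methylene end C1 and C2, and C2 bears a hydrogen and the cyclopropyl group. The product, `C1CC1[C@H:2]1[CH2:1][N:4]=[N:8][O:6]1`, is an uncharged five-membered ring of C2, O6, N8, N4 and C1. O6-N8 drops to a single bond, C2-C1 drops to a single bond, and neither breaks. In the product, C2 is a stereocentre, drawn with one configuration, and C1 is a ring methylene. All energies are electronic energies in the gas phase; each reaction energy is taken between the separate, relaxed molecules of the two sides; the two levels differ in how the energy is computed, not in the structures: the geometries are those of B3LYP-D3(BJ)/def2-SVP. This step's reaction energy is -8.5 kcal/mol at B3LYP-D3(BJ)/def2-SVP and -4.4 kcal/mol at B3LYP-D3(BJ)/def2-TZVP, a shift of +4.1 kcal/mol. Within the class, over 152 counted steps, the shift has its median at +4.0 kcal/mol; +3.4 kcal/mol to +4.7 kcal/mol holds eight of ten; this step is among those counted and lies inside that span. For a further step of this class, add 4.0 kcal/mol to the value at B3LYP-D3(BJ)/def2-SVP, and the result estimates that step's reaction energy at B3LYP-D3(BJ)/def2-TZVP; 0.7 kcal/mol is the margin (how far that span reaches from its median); it is the shift's spread that the margin measures: how near either level comes to the true value is another matter. Applied to this step, the rule turns -8.5 kcal/mol into -4.5 kcal/mol (plus 4.0 kcal/mol); at B3LYP-D3(BJ)/def2-TZVP the calculation gives -4.4 kcal/mol; the two values lie 0.1 kcal/mol apart, inside the margin.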